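Notes on this step, straight from the drawing: `C=C[N:2]=[N+:8]=[N-:5].COC(OC)/[CH:1]=[CH:7]/C>>C=C[N:2]1[N:8]=[N:5][C@@H:7](C)[C@@H:1]1C(OC)OC`. A vinyl group sits on N2 of the azide, N8 is the central nitrogen with the formal plus charge, and N5 is the terminal nitrogen with the formal minus charge. On the alkene, C1 carries a dimethoxymethyl group and C7 carries a methyl group, and those two groups lie trans across the double bond.

As drawn, from left to right, this step is a 1,3-dipolar cycloaddition of an azide to an alkene.

N2-C1 and N5-C7 are the new bonds, and they close the ring of `C=C[N:2]1[N:8]=[N:5][C@@H:7](C)[C@@H:1]1C(OC)OC`, where N2, N8, N5, C7 and C1 run round in that order. N2-N8 drops to a single bond, and C1-C7 drops to a single bond. The vinyl group stays on N2, the methyl group stays on C7 and the dimethoxymethyl group stays on C1.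

How high should the barrier be? The forecaster reasoned that the two alkene substituents would do little to polarise the double bond. It reasoned that the vinyl group should make the azide slightly less reactive. The forecaster expected substitution at both alkene carbons to push the barrier up. For the overall step, the forecaster reasoned that trading a carbon-carbon pi bond and a nitrogen-nitrogen pi bond for two new sigma bonds should release energy. It expected the product to be only moderately stable and the reaction to be clearly downhill but not dramatically so.

Now the saddle point itself. Unless something else is named, an energy here is an electronic energy at ωB97M-V/def2-TZVP on geometries from B3LYP-D3(BJ)/def2-SVP in the gas phase and a barrier is counted from the separated molecules. This step comes with a 19.9 kcal/mol barrier above the separated molecules, in electronic energy at ωB97M-V/def2-TZVP//B3LYP-D3(BJ)/def2-SVP in the gas phase. The blind forecast of 24.0 kcal/mol for the barrier in electronic energy above the separated molecules at ωB97M-V/def2-TZVP//B3LYP-D3(BJ)/def2-SVP in the gas phase proved 4.1 kcal/mol too high.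

How does that number move from one level to another? With the saddle point and the minima on both sides kept as optimised at B3LYP-D3(BJ)/def2-SVP, the barrier in electronic energy above the separated molecules in the gas phase comes to 13.4 kcal/mol at B3LYP-D3(BJ)/def2-SVP, 20.6 kcal/mol at B3LYP/6-31G(d), 17.1 kcal/mol at M06-2X/6-31G(d), 17.9 kcal/mol at ωB97X-D/def2-SVP and 19.9 kcal/mol at ωB97M-V/def2-TZVP. Now each shift on its own. Set against B3LYP-D3(BJ)/def2-SVP, B3LYP/6-31G(d)//B3LYP-D3(BJ)/def2-SVP raises the barrier, counted from the separated molecules, by 7.2 kcal/mol; both barriers are in electronic energy in the gas phase. Next, set against B3LYP-D3(BJ)/def2-SVP, M06-2X/6-31G(d)//B3LYP-D3(BJ)/def2-SVP raises the barrier, counted from the separated molecules, by 3.7 kcal/mol; both barriers are in electronic energy in the gas phase. Then, set against B3LYP-D3(BJ)/def2-SVP, ωB97X-D/def2-SVP//B3LYP-D3(BJ)/def2-SVP raises the barrier, counted from the separated molecules, by 4.5 kcal/mol; both barriers are in electronic energy in the gas phase.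

Where does the step lead? The path ends with a -26.4 kcal/mol reaction energy between the minima at the two ends of the path, in electronic energy at ωB97M-V/def2-TZVP//B3LYP-D3(BJ)/def2-SVP in the gas phase. It also has a -22.2 kcal/mol reaction energy between the minima at the two ends of the path, in electronic energy at B3LYP-D3(BJ)/def2-SVP in the gas phase. Ring closure delivers a -35.3 kcal/mol reaction energy between the separate, relaxed molecules of the two sides, in electronic energy at ωB97M-V/def2-TZVP//B3LYP-D3(BJ)/def2-SVP in the gas phase. The blind forecast of -20.0 kcal/mol for the reaction energy in electronic energy between the separate, relaxed molecules of the two sides at ωB97M-V/def2-TZVP//B3LYP-D3(BJ)/def2-SVP in the gas phase proved 15.3 kcal/mol too high.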